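What sits on the reacting atoms of `[CH:4]#[N+:5][CH2-:7].CC(C)[C:6]#[C:3]C>>CC(C)[C:6]1=[C:3](C)[CH:4]=[N:5][CH2:7]1`? C3 bears a methyl group and C6 an isopropyl group, and a triple bond joins these two carbons. C4 bears one hydrogen and C7 two, with N5 between them, triple-bonded to C4 and single-bonded to C7. As drawn, from left to right, this step is a 1,3-dipolar cycloaddition of a nitrile ylide to an alkyne.

What are the two molecules on the left? `[CH:4]#[N+:5][CH2-:7]` is the ylide, a chain of three heavy atoms with a formal positive charge on N5 and a formal negative charge on C7. `CC#CC(C)C` is the alkyne, a branched open chain of six carbons.

And on the right? `CC1=C(C(C)C)CN=C1` is one neutral molecule, a ring of five atoms, one of them nitrogen.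

Which bonds are new? C4-C3 forms, and C7-C6 forms.

Which bonds are gone? None is, as drawn. C3-C6, triple in the alkyne, is a double bond in the product, and the carbon-nitrogen triple bond of the ylide is a double bond there too.

The comparison is of electronic energies in the gas phase; both levels are run on one set of geometries, from B3LYP-D3(BJ)/def2-SVP; by reaction energy is meant the difference between the separate, relaxed molecules of the two sides.

The reaction energy of this step is -87.6 kcal/mol at M06-2X/def2-TZVP, -92.7 kcal/mol at ωB97M-V/def2-TZVP: a shift of -5.1 kcal/mol.

Over 296 counted steps of this class, shifts run from -5.7 kcal/mol to -4.2 kcal/mol in eight cases of ten, with a median of -4.8 kcal/mol; among those counted, this step lies inside that span.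

For a further step of this class, take 4.8 kcal/mol off the value at M06-2X/def2-TZVP, and the result estimates its reaction energy at ωB97M-V/def2-TZVP, with a margin of 0.9 kcal/mol, that span's farthest reach from its median; it is the shift's spread that the margin measures: how near either level comes to the true value is another matter.

For this step the rule yields -87.6 kcal/mol less 4.8 kcal/mol, that is -92.4 kcal/mol, where ωB97M-V/def2-TZVP gives -92.7 kcal/mol, 0.3 kcal/mol away, inside the margin.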